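The bonds to be made and broken go by their atom labels in the reaction as drawn: `O[C:5](O)=[O:3].C[CH2:7][CH2:1][NH2:4]>>[NH:4]=[CH2:1].C[CH2:7][C:5](O)(O)[OH:3]`. A class here gathers steps in which the same bonds change; in this step a carbon-carbon bond forms, a hydrogen-oxygen bond forms, a carbon-carbon bond breaks, a hydrogen-nitrogen bond breaks, a carbon-nitrogen single bond becomes a double bond and a carbon-oxygen double bond becomes a single bond; its fellow members are steps that start from two molecules, from a public data set, recomputed here. The class takes in which changing bonds share an atom and leaves out all else in a structure; in size the members go up to 10 non-hydrogen atoms. One molecule is carbonic acid: its central carbon C5 carries two hydroxyl groups and a double bond to O3, and bears no hydrogen. The other is propylamine, an unbranched chain in which a methyl group is attached to the methylene carbon C7, C7 is joined to the methylene carbon C1, and C1 carries the amino nitrogen N4, which holds H4 and one further hydrogen. The chain is cut between its two methylene carbons: C1-C7 breaks. C7, with its methyl group and two hydrogens, takes up C5 as a new partner, and C7-C5 forms. On the nitrogen side, N4-H4 breaks, H4 goes over to the oxygen and H4-O3 forms. C1-N4 rises to a double bond, and C5-O3 drops to a single bond. At the saddle point the six atoms C1, C7, C5, O3, H4 and N4 form a ring. The products are methanimine, whose C1 bears two hydrogens and whose N4 bears one, and a triol, whose C5 now bears three hydroxyl groups, O3 with the former H4 among them, and an ethyl group attached through C7. Counted from the separated molecules: electronic energies, gas phase, geometries from B3LYP-D3(BJ)/def2-SVP throughout. This step's barrier is 73.5 kcal/mol at B3LYP-D3(BJ)/def2-SVP and 82.6 kcal/mol at ωB97M-V/def2-TZVP: it moves by +9.1 kcal/mol. For that change the class's median is +10.1 kcal/mol over 98 steps computed alike; eight of ten lie between +8.2 kcal/mol and +12.1 kcal/mol; this step lies inside that span. What carries over to a next step computed alike is the barrier at B3LYP-D3(BJ)/def2-SVP plus the class's median, with an allowance of 2.0 kcal/mol, as an estimate of the barrier at ωB97M-V/def2-TZVP: of the steps counted, eight of ten or more bear that out. Left as it stands, this step's 73.5 kcal/mol at B3LYP-D3(BJ)/def2-SVP lies 9.1 kcal/mol from its barrier at ωB97M-V/def2-TZVP; the sum with the median, 83.6 kcal/mol, is 1.0 kcal/mol off, within the allowance. This step is one of the 98 steps counted.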